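`[CH3:5]c1[c:6]2c([nH]c1)nc([n:1][c:3]2-[c:8]1[cH:9]cc(c[c:7]1[CH3:2])C)SC`

We start at the single bond C8-C3, the link that carries all the motion in this molecule. `[CH3:5]c1[c:6]2c([nH]c1)nc([n:1][c:3]2-[c:8]1[cH:9]cc(c[c:7]1[CH3:2])C)SC` On the C3 side we see a pyrimidine ring fused to a pyrrole ring, and N1 sits in the pyrimidine ring beside C3. A methylthio group stands on the pyrimidine carbon between both ring nitrogens. The pyrrole ring keeps a hydrogen on its nitrogen and carries the methyl group holding H5 on the carbon bonded to C6. On the C8 side we see a benzene ring, with a further methyl group on the carbon opposite C8.

What happens here is the passage of two joined aromatic rings through a common plane. No bond forms or breaks, and we draw the start and the end alike, with every ring intact throughout. The origin of geometries and energies is a neural network potential, OrbMol v2.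

We now go round the link and name its neighbours on the board. Around C8-C3, C6 belongs to a fused ring, N1 is bare, C7 bears a methyl group and C9 bears a hydrogen. Going through the plane brings C7 past N1 and C9 past C6. We trace that path with a finger and mark both edges in coloured chalk.

The drawing leaves several matters open. How far does the benzene ring have to swing? Which contacts tighten on each edge as it passes? Does the link itself stretch at the top, or does an angle at C8 give way? How high is the pass, and do the two ends differ in energy?

We take the three points in order, with the labels as our guide. The potential was built to copy ωB97M-V/def2-TZVPD.

We begin with the swing itself. The twist about C8-C3 runs from about 60° through 2° at the top to about 60°. The dihedral angle C7-C8-C3-C6 measures 177° at the top. Now we stand at the top and look along each edge in turn. On the edge where C7 faces N1, the closest contact at the top is H2···N1 at 2.51 Å, and where C9 passes C6, H9···H5 closes to 1.91 Å at the top. We turn next to the link and the frame around it. At the outset C8-C3 is 1.49 Å, at the top 1.50 Å, at the finish 1.49 Å. The angle C9-C8-C3 reads 118° at the top, against 119° at the outset and 119° at the finish.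

With the shapes on the board, we write the energies beside them. The measure is gas-phase electronic energy, from the starting minimum. The passage asks for a climb of 12.4 kcal/mol to the saddle point. The path was traced from one initial conformer. End minus start is 0.0 kcal/mol, too little to call one the lower. We box these figures and label the drawn path. Only this passage was computed, not the one that brings C7 past C6.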